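Two bonds have to break in `FC(F)(F)c1ccc(-c2cc[c:4]3c(c2)[c:7]([C:1](=[O:10])[O-:2])[n:8][o:5]3)cc1>>[O:10]=[C:1]=[O:2].FC(F)(F)c1ccc(-c2cc[c:4]([O-:5])c([C:7]#[N:8])c2)cc1`: C1-C7 and N8-O5. Nothing new forms between atoms that start apart.

As drawn, from left to right, this step is a Kemp decarboxylation, in which a 1,2-benzisoxazole-3-carboxylate loses carbon dioxide as the N-O bond breaks, drawn as one step.

Now the neighbours. C1 is the carboxylate carbon. It carries O10 and O2, and it hangs on the ring carbon C7. C7 is double-bonded to N8. N8 is bonded to O5, and O5 is bonded to the benzo carbon C4. The formal negative charge sits on O2. On the product side, C1, O2 and O10 have left as carbon dioxide, and O2-C1 rises to a double bond. C7 and N8 are now the cyano group, with a triple bond between them. O5 stays on C4 and carries the formal negative charge. The trifluoromethylphenyl group stands para to C4. It holds none of the reacting atoms.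

Now the questions. Do C1-C7 and N8-O5 go in one stage, or does an intermediate lie between? Which of them has gone further at the saddle point? Where is the negative charge there? How high is the climb, and where does the step end?

I start with the lengths. The optimised reactant has a C1-C7 distance of 1.53 Å at the reactant end of the path and an N8-O5 distance of 1.41 Å. The saddle point carries a single imaginary frequency of 401i cm-1. Its geometry has 1.79 Å for C1-C7 and 2.11 Å for N8-O5 at the transition state.

Next, progress. Bond orders are Wiberg bond orders in the IAO basis and charges are IAO charges, at B3LYP-D3(BJ)/ma-def2-SVP (with p functions on hydrogen). I take C1-C7: C1-C7 has covered 44% of the way to its product bond order at the transition state. Then N8-O5: N8-O5 has covered 66% of the way to its product bond order. At the transition state, N8-O5 is further along than C1-C7. In the bond orders themselves, the bond order of C1-C7 at the transition state, 0.51, is larger than that of N8-O5, 0.36. I commit to the sequence now: along the path N8-O5 changes before C1-C7. Along the path the bonds change in one stage, and the transition state is central.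

Now the charge. The negative charge has to reach O5. I track that atom. I find O5 with a charge of -0.21 e at the reactant end of the path and O5 with a charge of -0.51 e at the transition state.

Now the height. Unless something else is named, an energy here is a free energy (low modes after Grimme, 1 atm) at ωB97M-V/def2-TZVP on geometries from B3LYP-D3(BJ)/ma-def2-SVP (with p functions on hydrogen) in a conductor-like polarizable continuum model of acetonitrile and a barrier is counted from the minimum at the reactant end of the path; the geometries were optimised in that medium too. The step has to cross a barrier that comes to 24.7 kcal/mol in free energy (low modes after Grimme, 1 atm) above the minimum at the reactant end of the path at ωB97M-V/def2-TZVP//B3LYP-D3(BJ)/ma-def2-SVP (with p functions on hydrogen) in a conductor-like polarizable continuum model of acetonitrile. One question on the medium remains: how does the gas phase compare? The barrier, counted from the reactant at its lowest located minimum, rises by 13.5 kcal/mol on the way from the gas phase into a conductor-like polarizable continuum model of acetonitrile, at B3LYP-D3(BJ)/ma-def2-SVP (with p functions on hydrogen), both on the geometries optimised in a conductor-like polarizable continuum model of acetonitrile, in electronic energy. The step closes with a -31.1 kcal/mol reaction energy in free energy (low modes after Grimme, 1 atm) between the minima at the two ends of the path at ωB97M-V/def2-TZVP//B3LYP-D3(BJ)/ma-def2-SVP (with p functions on hydrogen) in a conductor-like polarizable continuum model of acetonitrile.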